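`C[C:8](C)=[S+:4][O-:2].CC[C:9](C(=O)OC)=[CH2:1]`

At one end of the reaction, C8 carries two methyl groups and is double-bonded to S4, which bears the formal positive charge and is joined to O2, the atom with the formal negative charge. At the other end, C9 carries an ethyl group and the methyl ester group and is double-bonded to the methylene carbon C1. The step as drawn is `C[C:8](C)=[S+:4][O-:2].CC[C:9](C(=O)OC)=[CH2:1]>>CC[C@@:9]1(C(=O)OC)[C:8](C)(C)[S:4][O:2][CH2:1]1`. As drawn, from left to right, this step is a 1,3-dipolar cycloaddition of a sulfine (a thiocarbonyl oxide) to an alkene. Two new bonds form, C8-C9 and O2-C1, while C8-S4 and C9-C1 each drop to a single bond. The product holds a five-membered ring. The transition state has a ring of five reacting atoms, and its shape is endo, with the ester carbonyl group s-trans to the reacting C9-C1 double bond.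

The forecaster reasoned that the ester group would polarise the alkene, with C1 as its electron-poor end. It judged that pairing C8 with C9 should be electronically sensible. The forecaster argued that this pairing would also be the harder one, since the new bond would join two heavily substituted centres. Such a bond was expected to raise the barrier above that of a simple sulfine adding to a plain acrylate. For the overall change, the forecaster reasoned that two pi bonds would be exchanged for two sigma bonds. It thought that one of the new bonds would stand next to a weak sulfur-oxygen linkage. The forecaster concluded that the exchange should still release energy.

How high is the saddle point? Unless something else is named, an energy here is an electronic energy at ωB97M-V/def2-TZVP on geometries from B3LYP-D3(BJ)/def2-SVP in the gas phase, and a barrier is counted from the separated molecules. The calculation places it at a barrier of 21.0 kcal/mol in electronic energy above the separated molecules at ωB97M-V/def2-TZVP//B3LYP-D3(BJ)/def2-SVP in the gas phase. The blind forecast of 19.5 kcal/mol for the barrier in electronic energy above the separated molecules at ωB97M-V/def2-TZVP//B3LYP-D3(BJ)/def2-SVP in the gas phase lies 1.5 kcal/mol under the calculated value and counts as a hit.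

The series of energy kinds begins with a barrier of 22.4 kcal/mol in electronic energy with zero-point energy above the separated molecules at ωB97M-V/def2-TZVP//B3LYP-D3(BJ)/def2-SVP in the gas phase. Next comes a barrier of 21.7 kcal/mol in enthalpy above the separated molecules at ωB97M-V/def2-TZVP//B3LYP-D3(BJ)/def2-SVP in the gas phase. The first free energy of the series is a barrier of 36.5 kcal/mol in free energy (harmonic, 1 atm) above the separated molecules at ωB97M-V/def2-TZVP//B3LYP-D3(BJ)/def2-SVP in the gas phase. A different treatment of the low modes yields a barrier of 36.8 kcal/mol in free energy (low modes after Grimme, 1 atm) above the separated molecules at ωB97M-V/def2-TZVP//B3LYP-D3(BJ)/def2-SVP in the gas phase. The standard state of a dissolved species is a reference concentration on the molar scale, in place of a reference pressure of gas. That choice gives a barrier of 34.6 kcal/mol in free energy (harmonic, 1 M) above the separated molecules at ωB97M-V/def2-TZVP//B3LYP-D3(BJ)/def2-SVP in the gas phase. With the other treatment of the low modes, the figure is a barrier of 34.9 kcal/mol in free energy (low modes after Grimme, 1 M) above the separated molecules at ωB97M-V/def2-TZVP//B3LYP-D3(BJ)/def2-SVP in the gas phase.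

The count of a barrier can also begin at a second zero. From there the calculation has a barrier of 27.9 kcal/mol in electronic energy above the complex of the two partners at ωB97M-V/def2-TZVP//B3LYP-D3(BJ)/def2-SVP in the gas phase. The same zero gives a barrier of 30.3 kcal/mol in free energy (low modes after Grimme, 1 atm) above the complex of the two partners at ωB97M-V/def2-TZVP//B3LYP-D3(BJ)/def2-SVP in the gas phase. How far apart do the two zeros lie? Counted from the complex of the two partners the barrier in electronic energy at B3LYP-D3(BJ)/def2-SVP in the gas phase is 10.4 kcal/mol higher than counted from the separated molecules. Keep basis-set superposition in mind: with a double-zeta basis, partners that sit close use each other's basis functions, so the complex and the saddle point both come out a few kcal/mol too low relative to the separated molecules.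

The step ends at the product `CC[C@]1(C(=O)OC)COSC1(C)C`. The path has a reaction energy in electronic energy between the minima at the two ends of the path at ωB97M-V/def2-TZVP//B3LYP-D3(BJ)/def2-SVP in the gas phase that comes to -17.9 kcal/mol. The geometry level shows a reaction energy in electronic energy between the minima at the two ends of the path at B3LYP-D3(BJ)/def2-SVP in the gas phase that comes to -20.3 kcal/mol. The two sides have a reaction energy in electronic energy between the separate, relaxed molecules of the two sides at ωB97M-V/def2-TZVP//B3LYP-D3(BJ)/def2-SVP in the gas phase that comes to -27.2 kcal/mol. The blind forecast of -25.0 kcal/mol for the reaction energy in electronic energy between the separate, relaxed molecules of the two sides at ωB97M-V/def2-TZVP//B3LYP-D3(BJ)/def2-SVP in the gas phase lies 2.2 kcal/mol over the calculated value.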